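What changes in this cycloaddition when the fluorine on the diene is swapped for a bromine?

Let us start with the drawing. The bromo member is `Br[C:6]([CH:5]=[CH2:1])=[CH2:9].O=C1C=C(Cl)C(=O)[CH:3]=[CH:8]1>>O=C1C=C(Cl)C(=O)[C@@H:3]2[CH2:9][C:6](Br)=[CH:5][CH2:1][C@H:8]12`. Its diene is `[CH2:1]=[CH:5][C:6](=[CH2:9])Br`, the fluoro member's diene is `[CH2:1]=[CH:5][C:6](=[CH2:9])F`, and both meet the same partner, `O=C1C=CC(=O)C(Cl)=C1`. The halogen is the one change, and it sits on C6. C6 is no end of the diene: new bonds form at C1 and C9, and C9 is joined directly to C6. The group therefore stands next to an atom that gains a bond. In the drawn product, C5-C6 is a double bond inside the new six-membered ring, and the halogen stays on it.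

What might one guess from those structures alone? The forecaster reasoned that fluorine would pull electron density strongly out of the diene through the bonds. It thought that fluorine would give some back through the pi system, and that the net result would be a somewhat less reactive diene. Bromine was thought to withdraw less and to be far more polarizable. The forecaster expected a bromine on C6 to leave the diene more nucleophilic at C1 and C9 than a fluorine would. It concluded that the bromo member would have the lower barrier, and it put a size on the gap as well.

Barriers are counted from the separated molecules; unless something else is named they are given in electronic energy, in the gas phase, at ωB97M-V/def2-TZVP//B3LYP-D3(BJ)/def2-SVP. The blind forecast that the bromo member would have the lower barrier holds: the barrier in electronic energy above the separated molecules at ωB97M-V/def2-TZVP//B3LYP-D3(BJ)/def2-SVP in the gas phase for the fluoro member, 17.2 kcal/mol, is higher than that for the bromo member, 15.9 kcal/mol. On the size of the gap, the blind forecast of 1.2 kcal/mol for the gap by which the bromo member would lie below the other, both barriers taken in electronic energy above the separated molecules at ωB97M-V/def2-TZVP//B3LYP-D3(BJ)/def2-SVP in the gas phase, came out 0.1 kcal/mol too small, which counts as a hit. In the calculation, the barrier in electronic energy above the separated molecules at ωB97M-V/def2-TZVP//B3LYP-D3(BJ)/def2-SVP in the gas phase of the bromo member lies 1.3 kcal/mol below that of the fluoro member. For comparison, the barrier in electronic energy above the separated molecules at B3LYP-D3(BJ)/def2-SVP in the gas phase for the fluoro member, 10.8 kcal/mol, is higher than that for the bromo member, 9.2 kcal/mol.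

Now for the transition states themselves, where the bond orders are of Wiberg's kind, in the IAO basis and the charges are IAO charges, at B3LYP-D3(BJ)/def2-SVP. The step studied in each member is the exo one, with the reacting atoms in a ring of six atoms. Begin with C9-C3, the bond that forms at the end joined to C6, and set C1-C8 beside it. C9-C3 and C1-C8 are about equally far along at the transition state of the bromo member, and at the transition state of the fluoro member, C9-C3 and C1-C8 are about equally far along. On the position along the path, the transition state is early in both members. The two members are about the same in the share of its change in bond order that C1-C8 has made, the share of its change in bond order that C9-C3 has made, the charge on C1, the charge on C8 and the charge on C3, all at the transition state.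

Where does the step end? The reaction energy in electronic energy between the separate, relaxed molecules of the two sides at ωB97M-V/def2-TZVP//B3LYP-D3(BJ)/def2-SVP in the gas phase for the bromo member, -46.0 kcal/mol, is lower than that for the fluoro member, -44.9 kcal/mol.

One reacting atom remains, C9 itself, the neighbour of the halogen. The charge on C9 at the transition state of the bromo member, -0.24 e, is more positive than that at the transition state of the fluoro member, -0.29 e.

Does the charge on C9 go along with the barrier here?

In this pair the lower barrier in electronic energy above the separated molecules at ωB97M-V/def2-TZVP//B3LYP-D3(BJ)/def2-SVP in the gas phase goes with the less negative charge on C9 at the transition state.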